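The question is which bonds are new in the step `FC(F)(F)c1cccc(-[c:8]2[n:6][n:5][cH:4][n:1][n:10]2)c1.CO[C:9]#[CH:3]>>CO[C:9]1=[CH:3][C@:8]2(c3cccc(C(F)(F)F)c3)[N:6]=[N:5][C@H:4]1[N:1]=[N:10]2` and what its two reactants become as drawn. The azine `FC(F)(F)c1cccc(-[c:8]2[n:6][n:5][cH:4][n:1][n:10]2)c1` bears a benzene ring on C8, with a trifluoromethyl group meta to that link, and a hydrogen on C4. The alkyne `[CH:3]#[C:9]OC` bears a methoxy group on C9 and a hydrogen on C3. The step drawn here, read from left to right, is a Diels-Alder reaction of an azine with an alkyne. The azine is a ring of six atoms, four nitrogens and two carbons, with the two carbons opposite each other. C8 is bonded to N6 and N10, C4 is bonded to N5 and N1, and each of the pairs N6 and N5, N10 and N1 is directly bonded. C9 and C3 are joined by a triple bond. The product side is one molecule, `CO[C:9]1=[CH:3][C@:8]2(c3cccc(C(F)(F)F)c3)[N:6]=[N:5][C@H:4]1[N:1]=[N:10]2`, and it contains every atom of both reactants. C8-C3 forms, joining the aryl-bearing ring carbon to the alkyne carbon with the hydrogen. C4-C9 forms, joining the ring carbon with the hydrogen to the alkyne carbon with the methoxy group. No bond between two atoms is gone on the product side. C3-C9 is a triple bond in the alkyne and a double bond in the product. C8-N6, C8-N10, N1-C4 and N5-C4 each drop to a single bond. N6-N5 and N10-N1 each rise to a double bond. C8 and C4 are joined in the product by three bridges of two atoms each: C3 and C9, N6 and N5, N10 and N1. By reaction energy is meant the difference between the separate, relaxed molecules of the two sides; both levels are run on one set of geometries, from B3LYP-D3(BJ)/def2-SVP; the comparison is of electronic energies in the gas phase. The reaction energy of this step is -35.7 kcal/mol at B3LYP/def2-SVP, -43.9 kcal/mol at B3LYP-D3(BJ)/def2-SVP; that is a shift of -8.2 kcal/mol. Within the class, over 182 counted steps, the same change of level shifts the reaction energy by -8.8 kcal/mol in the median, by -11.0 kcal/mol to -6.9 kcal/mol in eight of ten; this step is among those counted and lies inside that span. Given a further step of the class, its reaction energy at B3LYP/def2-SVP less 8.8 kcal/mol stands for the one at B3LYP-D3(BJ)/def2-SVP, with a margin of 2.2 kcal/mol (how far that span reaches from its median); that margin is on the change of level alone. Applied to this step, the rule turns -35.7 kcal/mol into -44.5 kcal/mol (less 8.8 kcal/mol), against -43.9 kcal/mol at B3LYP-D3(BJ)/def2-SVP; the two values lie 0.6 kcal/mol apart, inside the margin; taken over unchanged, the value at B3LYP/def2-SVP would lie 8.2 kcal/mol from the one at B3LYP-D3(BJ)/def2-SVP.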